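What could the forecaster see, and what was hidden from it? It saw the reactant `C=[C:4]1C[CH:9]1[CH:8]=[C:6]=O` and the product `C=[C:4]1C[CH:9]2[C:6](=O)[CH:8]12`, the bonds that change, the level and the medium. It saw no energy and no geometry of the saddle point.

What do the drawings alone say? In the reactant C9 and C4 share a three-membered ring, C4 bears an exocyclic methylene group, and C9 bears the side chain in which C8 is doubly bonded to C6 and C6 doubly bonded to oxygen. In the product C9-C4 is broken, while C9-C6 and C4-C8 are new bonds. C9, C6 and C8 then make a three-membered ring around the carbonyl carbon, fused to a four-membered ring that holds C4, C8 and C9. The reacting atoms C4, C9, C6 and C8 form a ring of four at the saddle point.

How did the forecaster go on from there? The forecaster judged the bicyclic product to be the more demanding arrangement, so it expected the product to lie above the reactant. The forecaster reasoned that two bonds must form to pay for one that breaks. It therefore expected a transition state that resembles the product, with C9-C4 much stretched. The forecaster thought that C6 would take up the electrons released from C9-C4, and that the bond to C6 should be rather advanced. It expected C4-C8 to remain long. On the height, the forecaster expected the building of the small carbonyl ring to cost more than a plain addition of such a side chain would.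

What has to be known about the geometry at the saddle point? The calculation gives C9-C6 at 1.60 Å and C4-C8 at 1.97 Å and C9-C4 at 1.57 Å at the transition state. Lengths alone do not say how far a bond has changed, and a scale is needed: charges are IAO charges and bond orders are Wiberg bond orders in the IAO basis, at B3LYP-D3(BJ)/def2-SVP on the data set's geometries. On that scale C9-C6 stands at 70% of its change in bond order at the transition state, and C4-C8 stands at 35% of its change in bond order. For the breaking bond, C9-C4 stands at 28% of its change in bond order. Between the two new bonds, C9-C6 is further along than C4-C8 at the transition state. Over all of them, on average the three forming and breaking bonds stand at 44% of their change in bond order at the transition state.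

How high is the saddle point, and counted how? The convention comes before any energy: barriers are counted from the reactant as the data set optimised it on its own; unless something else is named they are given in electronic energy, in the gas phase, at B3LYP-D3/TZVP. The RGD1 data set gives the energies, at B3LYP-D3/TZVP; ours, on the set's geometries, are the bond orders and charges, at B3LYP-D3(BJ)/def2-SVP; the set assigned the saddle point to this reaction with a trained classifier, and it reports no path followed from it at a DFT level. The calculation gives a barrier in electronic energy at B3LYP-D3/TZVP in the gas phase (above the reactant as the data set optimised it on its own) that comes to 67.1 kcal/mol. Between the two sides it gives a reaction energy in electronic energy at B3LYP-D3/TZVP in the gas phase (between the molecules of the two sides, each as the data set optimised it on its own) that comes to 7.0 kcal/mol. For the way back it gives a reverse barrier in electronic energy at B3LYP-D3/TZVP in the gas phase (above the product as the data set optimised it on its own) that comes to 60.1 kcal/mol.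

Now the items, one at a time. On the breaking bond: the blind forecast of 2.05 Å for C9-C4 at the transition state is 0.48 Å longer than the calculated value. On the new bond between C4 and C8: the forecast of 2.15 Å for C4-C8 is 0.18 Å longer than the calculated value. On the place of the transition state: the blind forecast that the transition state would be late does not hold: this is a central transition state. On the height: the blind forecast of 38.0 kcal/mol for the barrier in electronic energy at B3LYP-D3/TZVP in the gas phase (above the reactant as the data set optimised it on its own) lies 29.1 kcal/mol under the calculated value.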